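A: Start with the reactant, `CC(=O)OC[C@@:4]1([Se@:7](C)=[O:5])CCC[CH2:9]1`. It holds a five-membered carbon ring. C4 is the ring carbon with two substituents: a methylene arm that ends in an acetate ester, and the selenium atom Se7. Se7 carries a methyl group and the oxygen O5. C9 is the ring neighbour of C4, and it bears H9.

B: What does the drawing make of these atoms?

A: The step runs `CC(=O)OC[C@@:4]1([Se@:7](C)=[O:5])CCC[CH2:9]1>>CC(=O)OC[C:4]1=[CH:9]CCC1.C[Se:7][OH:5]`. As drawn, from left to right, this step is a selenoxide syn elimination.

B: Read the bonds off it.

A: H9 moves from C9 to O5: H9-C9 breaks and H9-O5 forms. C4-Se7 breaks as well, Se7-O5 drops to a single bond, and C9-C4 rises to a double bond. The ring ends up in `CC(=O)OC[C:4]1=[CH:9]CCC1`, with the ester arm still on C4. Se7 leaves with its methyl group, O5 and H9 as `C[Se]O`.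

B: The drawing leaves three things open: the place of the transition state, its height and the sequence of the bond changes.

A: Then we follow the path. Unless the sentence names something else, read every energy as electronic energy at B3LYP-D3(BJ)/def2-SVP in the gas phase and every barrier as measured from the minimum at the reactant end of the path. The bond orders are of Wiberg's kind, in the IAO basis.

B: Where does the transition state lie?

A: The transition state is reached at 49% of the stretch of the path in which the bonds change.

B: And how far have the bond changes come there?

A: Judged by how far the bond changes have come at the transition state, 46% on average (under 40% early, over 60% late), the transition state is central; the per cent of the stretch says where it lies on the way, which is another measure.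

B: What do H9-O5, H9-C9 and C4-Se7 show at the transition state?

A: 49% of the way along the stretch of the path in which the bonds change, the electronic energy at B3LYP-D3(BJ)/def2-SVP in the gas phase lies 14.7 kcal/mol above the minimum at the reactant end of the path; H9-O5 measures 1.31 Å (bond order 0.38), H9-C9 measures 1.30 Å (0.51), C4-Se7 measures 2.54 Å (0.40).

B: How high is the barrier?

A: The calculation gives a barrier of 14.7 kcal/mol at B3LYP-D3(BJ)/def2-SVP in the gas phase, in electronic energy, above the minimum at the reactant end of the path. Beside it stands a barrier of 22.3 kcal/mol at ωB97M-V/def2-TZVP//B3LYP-D3(BJ)/def2-SVP in the gas phase, in electronic energy, above the minimum at the reactant end of the path.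

B: Do H9-C9 and H9-O5 change one after the other, or together?

A: Along the path H9-C9 and H9-O5 change together. The path has a single stage.

B: How does C4-Se7 stand against H9-C9 at the transition state?

A: At the transition state, C4-Se7 and H9-C9 are about equally far along.

B: Now look once more at H9-O5, H9-C9 and C4-Se7.

A: 97% of the way along the stretch of the path in which the bonds change, the electronic energy at B3LYP-D3(BJ)/def2-SVP in the gas phase lies 1.2 kcal/mol below the minimum at the reactant end of the path; H9-O5 measures 0.99 Å (bond order 0.80), H9-C9 measures 1.93 Å (0.07), C4-Se7 measures 2.87 Å (0.07). The point at 97% of that stretch is not the path's end: its energy stands 8.0 kcal/mol above the minimum at the product end of the path. In the calculation, the step has a -9.2 kcal/mol reaction energy at B3LYP-D3(BJ)/def2-SVP in the gas phase, in electronic energy, between the minima at the two ends of the path.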